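`O=C1CC[N+:2](=[CH2:1])[N-:7]1.CN(C)[CH:3]=[CH2:9]`

C1-C3 and N7-C9 are the two bonds that have to be made in `O=C1CC[N+:2](=[CH2:1])[N-:7]1.CN(C)[CH:3]=[CH2:9]>>CN(C)[C@@H:3]1[CH2:1][N:2]2CCC(=O)[N:7]2[CH2:9]1`. C1-N2 drops to a single bond, and C3-C9 drops to a single bond. No bond is drawn as breaking outright. No bond to hydrogen is drawn as changing either.

As drawn, from left to right, this step is a 1,3-dipolar cycloaddition of an azomethine imine to an alkene.

One partner, `O=C1CC[N+:2](=[CH2:1])[N-:7]1`, is a five-membered ring that holds two neighbouring nitrogens and a carbonyl group. Its two remaining ring atoms are methylene groups. N2 carries the formal positive charge and, outside the ring, the double bond to the methylene carbon C1. N7 carries the formal negative charge and stands between N2 and the carbonyl carbon.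

The other partner, `CN(C)[CH:3]=[CH2:9]`, is an alkene. C3 carries the dimethylamino group and one hydrogen, and C9 is a methylene end.

C1 is joined to C3 and N7 to C9, so a new ring closes through C1, N2, N7, C9 and C3. The product, `CN(C)[C@@H:3]1[CH2:1][N:2]2CCC(=O)[N:7]2[CH2:9]1`, has two five-membered rings that share both nitrogens. The dimethylamino group stays on C3, and the carbonyl carbon stays bonded to N7. The two ring methylene groups of the first ring and the two methyl groups of the amine stay as drawn. The transition state of this path is endo.

The drawing gives the atoms and the bonds, and what remains is energy and distance along the path. What follows is electronic energy at B3LYP-D3(BJ)/def2-SVP in the gas phase wherever nothing else is named, with each barrier counted from the complex of the two partners. Bond orders are Wiberg bond orders in the IAO basis and charges are IAO charges. The path runs in one stage.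

How long are C1-C3 and N7-C9 on the climb? 25% into the stretch of the path in which the bonds change, the electronic energy at B3LYP-D3(BJ)/def2-SVP in the gas phase stands at 19.6 kcal/mol above the complex of the two partners; C1-C3 is 2.43 Å long (bond order 0.15), N7-C9 is 2.40 Å long (0.13).

Where along the path does the transition state lie? 48% of the stretch of the path in which the bonds change lies before the transition state.

How high is that transition state? The calculation gives a barrier above the complex of the two partners, in electronic energy at B3LYP-D3(BJ)/def2-SVP in the gas phase that comes to 25.0 kcal/mol. Beside it stands a barrier above the complex of the two partners, in electronic energy at ωB97M-V/def2-TZVP//B3LYP-D3(BJ)/def2-SVP in the gas phase that comes to 26.8 kcal/mol.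

How far have the two forming bonds come at that point? Early or late is judged here by the bond orders: on average the two forming bonds have come 39% of their way at the transition state (early under 40%, late over 60%), which makes it early; the place on the way, in per cent of the stretch, is a second measure.

How do C1-C3 and N7-C9 stand on the way down? 74% into the stretch of the path in which the bonds change, the electronic energy at B3LYP-D3(BJ)/def2-SVP in the gas phase stands at 12.4 kcal/mol above the complex of the two partners; C1-C3 is 1.78 Å long (bond order 0.81), N7-C9 is 1.92 Å long (0.68). The point at 74% of that stretch is not the path's end: its energy stands 35.6 kcal/mol above the minimum at the product end of the path. The step has a -23.2 kcal/mol reaction energy between the minima at the two ends of the path, in electronic energy at B3LYP-D3(BJ)/def2-SVP in the gas phase.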